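What does "the barrier" of this step mean, and how high is it?

Begin with the drawing: `CCc1ccc(/[N:5]=[CH:1]/[C:8](C)=[N+:9]=[N-:6])cc1>>CCc1ccc(-[n:5]2[cH:1][c:8](C)[n:9][n:6]2)cc1`. N5 carries an aryl ring with an ethyl group on it, C1 carries one hydrogen, C8 carries a methyl group, and N9 and N6 make up the diazo end attached to C8. The step drawn here, read from left to right, is a ring closure of an alpha-diazoimine to a 1,2,3-triazole. N5-N6 is the bond that forms, and it closes the ring of the product, which holds N5, C1, C8, N9 and N6.

Before any number, consider what one could say from the structures alone. One would expect the closure to carry no high intrinsic cost. The forecaster reasoned that the lone pair on N5 pointed toward the side where N6 must arrive. The forecaster reasoned that a rotation about the C1-C8 bond would be the only alignment needed. The barrier should then be set mainly by that alignment and by the onset of ring closure. The forecaster reasoned that a reactive diazo group and an imine would become a triazole with full cyclic delocalization. It expected that gain to repay the lost linear conjugation. The step should therefore run strongly downhill.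

Now to your question. One saddle point can be described by several correct numbers, so a barrier needs a convention before it has a value. Barriers are counted from the minimum at the reactant end of the path; unless something else is named they are given in electronic energy, in the gas phase, at ωB97M-V/def2-TZVP//B3LYP-D3(BJ)/def2-SVP. For this closure the calculation gives an 8.9 kcal/mol barrier in electronic energy above the minimum at the reactant end of the path at ωB97M-V/def2-TZVP//B3LYP-D3(BJ)/def2-SVP in the gas phase. The blind forecast of 14.0 kcal/mol for the barrier in electronic energy above the minimum at the reactant end of the path at ωB97M-V/def2-TZVP//B3LYP-D3(BJ)/def2-SVP in the gas phase was 5.1 kcal/mol too high.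

Let us now take the same saddle point through the other kinds of energy, one at a time. Next comes an 8.6 kcal/mol barrier in electronic energy with zero-point energy above the minimum at the reactant end of the path at ωB97M-V/def2-TZVP//B3LYP-D3(BJ)/def2-SVP in the gas phase. Then stands an 8.0 kcal/mol barrier in enthalpy above the minimum at the reactant end of the path at ωB97M-V/def2-TZVP//B3LYP-D3(BJ)/def2-SVP in the gas phase. One rung on lies a 9.7 kcal/mol barrier in free energy (harmonic, 1 atm) above the minimum at the reactant end of the path at ωB97M-V/def2-TZVP//B3LYP-D3(BJ)/def2-SVP in the gas phase.

The treatment of low modes after Grimme places each vibration's entropy between that of a harmonic oscillator and that of a free rotor, the closer to the rotor the softer the vibration, while zero-point energy and enthalpy stay harmonic. With that treatment the value is a 9.4 kcal/mol barrier in free energy (low modes after Grimme, 1 atm) above the minimum at the reactant end of the path at ωB97M-V/def2-TZVP//B3LYP-D3(BJ)/def2-SVP in the gas phase. Once the standard state is changed, the calculation holds a 9.7 kcal/mol barrier in free energy (harmonic, 1 M) above the minimum at the reactant end of the path at ωB97M-V/def2-TZVP//B3LYP-D3(BJ)/def2-SVP in the gas phase and a 9.4 kcal/mol barrier in free energy (low modes after Grimme, 1 M) above the minimum at the reactant end of the path at ωB97M-V/def2-TZVP//B3LYP-D3(BJ)/def2-SVP in the gas phase.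

Now keep the geometries and change the method. On the geometries optimised at B3LYP-D3(BJ)/def2-SVP, the saddle point's and those of the minima on both sides, the barrier in electronic energy above the minimum at the reactant end of the path in the gas phase comes to 6.6 kcal/mol at B3LYP-D3(BJ)/def2-SVP, 7.0 kcal/mol at B3LYP/6-31G(d), 10.6 kcal/mol at M06-2X/6-311+G(d,p), 8.1 kcal/mol at ωB97X-D/def2-SVP and 8.9 kcal/mol at ωB97M-V/def2-TZVP. It helps to take those methods singly. Set against B3LYP-D3(BJ)/def2-SVP, B3LYP/6-31G(d)//B3LYP-D3(BJ)/def2-SVP moves the barrier, counted from the minimum at the reactant end of the path, by 0.4 kcal/mol, which counts as about the same, both in electronic energy in the gas phase. Set against B3LYP-D3(BJ)/def2-SVP, ωB97X-D/def2-SVP//B3LYP-D3(BJ)/def2-SVP raises the barrier, counted from the minimum at the reactant end of the path, by 1.5 kcal/mol, both in electronic energy in the gas phase. Set against B3LYP-D3(BJ)/def2-SVP, M06-2X/6-311+G(d,p)//B3LYP-D3(BJ)/def2-SVP raises the barrier, counted from the minimum at the reactant end of the path, by 4.0 kcal/mol, both in electronic energy in the gas phase.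

Solvent comes last, with two continuum models for each of two solvents. Going from the gas phase to a conductor-like polarizable continuum model of acetonitrile at B3LYP-D3(BJ)/def2-SVP, in electronic energy, moves the barrier, counted from the minimum at the reactant end of the path, by 0.7 kcal/mol, which counts as about the same. Going from the gas phase to the SMD (solvation model based on density) continuum model of acetonitrile at B3LYP-D3(BJ)/def2-SVP, in electronic energy, moves the barrier, counted from the minimum at the reactant end of the path, by 0.1 kcal/mol, which counts as about the same. Going from the gas phase to a conductor-like polarizable continuum model of toluene at B3LYP-D3(BJ)/def2-SVP, in electronic energy, moves the barrier, counted from the minimum at the reactant end of the path, by 0.4 kcal/mol, which counts as about the same. Going from the gas phase to the SMD (solvation model based on density) continuum model of toluene at B3LYP-D3(BJ)/def2-SVP, in electronic energy, moves the barrier, counted from the minimum at the reactant end of the path, by 0.3 kcal/mol, which counts as about the same.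

One question remains: where does the step lead? The calculation arrives at a -21.5 kcal/mol reaction energy in electronic energy between the minima at the two ends of the path at B3LYP-D3(BJ)/def2-SVP in the gas phase. The second figure is a -26.6 kcal/mol reaction energy in electronic energy between the minima at the two ends of the path at ωB97M-V/def2-TZVP//B3LYP-D3(BJ)/def2-SVP in the gas phase. The blind forecast of -40.0 kcal/mol for the reaction energy in electronic energy between the minima at the two ends of the path at ωB97M-V/def2-TZVP//B3LYP-D3(BJ)/def2-SVP in the gas phase was 13.4 kcal/mol too low.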